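`Clc1ccccc1/[CH:3]=[CH:4]/[CH2:8][N:6]=[N+:9]=[N-:1]`

An azide group sits on the methylene carbon C8 and a chlorophenyl ring on the alkene carbon C3 in `Clc1ccccc1/[CH:3]=[CH:4]/[CH2:8][N:6]=[N+:9]=[N-:1]>>Clc1ccccc1[C@H:3]([N:1]=[N+:9]=[N-:6])[CH:4]=[CH2:8]`. As drawn, from left to right, this step is a [3,3]-sigmatropic shift of an allylic azide (Winstein rearrangement).

What lies between those two groups? C8 is bonded to C4, and C4 is doubly bonded to C3. Each alkene carbon carries one hydrogen. The chlorine stands on the ring carbon adjacent to the one bonded to C3.

How are the nitrogens arranged? They form a row of three: N6 is bonded to C8, N9 is the central atom with the formal positive charge, and N1 is the terminal atom with the formal negative charge.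

Which bonds change? N1-C3 forms, joining the terminal nitrogen to the ring-bearing carbon, and N6-C8 breaks. C4-C3 drops to a single bond, and C8-C4 rises to a double bond.

What is new in the product? In `[CH2:8]=[CH:4][C@@H:3]([N:1]=[N+:9]=[N-:6])c1ccccc1Cl`, C3 bears a hydrogen, the chlorophenyl ring, a vinyl group and the azide, attached through N1, and is a stereocentre as drawn. N6 is now the terminal atom, with the formal negative charge.

B3LYP-D3(BJ)/def2-SVP, gas phase, for energies, geometries and harmonic frequencies alike; in this class one molecule passes through the saddle point, and both barriers count from the reactant at its lowest located minimum. Zero-point energy is what a molecule's vibrations keep at absolute zero; a barrier takes in its change from starting point to saddle point. In electronic energy the barrier is 25.3 kcal/mol, with zero-point energy 23.9 kcal/mol: this step's correction comes to -1.4 kcal/mol. Counted over 71 of the class's steps, the correction has a median of -1.4 kcal/mol; the middle four fifths reach from -1.6 kcal/mol to -1.1 kcal/mol; the step told here lies inside that range. To estimate a further step of this class, take 1.4 kcal/mol off its electronic barrier and expect to be within 0.3 kcal/mol, as for at least four in five counted steps. 25.3 kcal/mol less 1.4 kcal/mol leaves 23.9 kcal/mol; computed: 23.9 kcal/mol; the gap, 0.0 kcal/mol, lies inside the margin.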